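What has to be known before four paths can be compared? Start with the common ground. All of them begin from the same two molecules, the diene `CC(=O)O[C:2]([CH:5]=[CH2:3])=[CH2:7]` and the alkene `N#C/[CH:9]=[CH:6]/Cl`. In the diene the ester oxygen sits on C2, and C3 and C7 are the two ends of the chain C3, C5, C2, C7. In the alkene C9 carries the cyano group and C6 carries the chlorine. On every path C3 and C7 each take a new bond to the alkene carbons, and a ring of six atoms closes. C5-C2 rises to a double bond, while C3-C5, C2-C7 and C6-C9 each drop to a single bond.

The fork lies in which carbon meets which. On the two meta paths C3-C6 and C7-C9 form, as in `CC(=O)O[C:2]([CH:5]=[CH2:3])=[CH2:7].N#C/[CH:9]=[CH:6]/Cl>>CC(=O)O[C:2]1=[CH:5][CH2:3][C@@H:6](Cl)[C@H:9](C#N)[CH2:7]1`. On the two para paths C3-C9 and C7-C6 form, as in `CC(=O)O[C:2]([CH:5]=[CH2:3])=[CH2:7].N#C/[CH:9]=[CH:6]/Cl>>CC(=O)O[C:2]1=[CH:5][CH2:3][C@@H:9](C#N)[C@H:6](Cl)[CH2:7]1`. Each pairing then goes by two names, endo and exo, and that gives four paths, with their products drawn as follows: endo meta `CC(=O)OC1=CC[C@@H](Cl)[C@H](C#N)C1`, exo meta `CC(=O)OC1=CC[C@H](Cl)[C@@H](C#N)C1`, exo para `CC(=O)OC1=CC[C@@H](C#N)[C@H](Cl)C1` and endo para `CC(=O)OC1=CC[C@H](C#N)[C@@H](Cl)C1`. Within each pairing the endo and exo drawings are mirror images, and each path gives both enantiomers.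

Three things stay open. How far has each new bond come at each transition state? How high does each transition state stand above the common starting point? And do the two new bonds of a path stand at equal distance?

One definition is needed for the first question. By bond order is meant the Wiberg bond order in the IAO basis, at B3LYP-D3(BJ)/def2-SVP.

Take the endo meta path. Its optimised structure has C3-C6 at 2.22 Å and C7-C9 at 2.30 Å at the transition state of the endo meta path. At this point the two forming bonds have made 35% of their change in bond order on average, with a synchronicity of 0.94 at the transition state of the endo meta path. How high does this structure stand? The convention has to be plain before any height is read: energies are given in electronic energy at ωB97M-V/def2-TZVP//B3LYP-D3(BJ)/def2-SVP in the gas phase, unless something else is named, and a barrier is counted from the separated molecules. The endo meta path has a 20.5 kcal/mol barrier in electronic energy above the separated molecules at ωB97M-V/def2-TZVP//B3LYP-D3(BJ)/def2-SVP in the gas phase on the endo meta path.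

The exo meta path keeps the pairing and changes the name. Its saddle point has C3-C6 at 2.16 Å and C7-C9 at 2.35 Å at the transition state of the exo meta path. Here the two forming bonds have made 36% of their change in bond order on average, with a synchronicity of 0.89 at the transition state of the exo meta path. This path comes to an 18.4 kcal/mol barrier in electronic energy above the separated molecules at ωB97M-V/def2-TZVP//B3LYP-D3(BJ)/def2-SVP in the gas phase on the exo meta path.

Now the other pairing. The exo para path shows C3-C9 at 2.45 Å and C7-C6 at 2.08 Å at the transition state of the exo para path. In this structure the two forming bonds have made 37% of their change in bond order on average, with a synchronicity of 0.77 at the transition state of the exo para path. The calculation puts this path at a 19.4 kcal/mol barrier in electronic energy above the separated molecules at ωB97M-V/def2-TZVP//B3LYP-D3(BJ)/def2-SVP in the gas phase on the exo para path.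

The endo para path shares that pairing. Its computed geometry has C3-C9 at 2.34 Å and C7-C6 at 2.15 Å at the transition state of the endo para path. There the two forming bonds have made 36% of their change in bond order on average, with a synchronicity of 0.87 at the transition state of the endo para path. This path has a 17.8 kcal/mol barrier in electronic energy above the separated molecules at ωB97M-V/def2-TZVP//B3LYP-D3(BJ)/def2-SVP in the gas phase on the endo para path.

Can the heights name a winner? Set the endo para and exo meta paths side by side. The barrier in electronic energy above the separated molecules at ωB97M-V/def2-TZVP//B3LYP-D3(BJ)/def2-SVP in the gas phase of the exo meta path and that of the endo para path lie 0.6 kcal/mol apart, which counts as about the same. The endo para path and the exo meta path lie too close to name a winner.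

What of the other two? Beside the exo meta path, the barrier in electronic energy above the separated molecules at ωB97M-V/def2-TZVP//B3LYP-D3(BJ)/def2-SVP in the gas phase on the endo meta path, 20.5 kcal/mol, is higher than that on the exo meta path, 18.4 kcal/mol. Beside the exo para path, the barrier in electronic energy above the separated molecules at ωB97M-V/def2-TZVP//B3LYP-D3(BJ)/def2-SVP in the gas phase on the endo meta path, 20.5 kcal/mol, is higher than that on the exo para path, 19.4 kcal/mol. The highest barrier in electronic energy above the separated molecules at ωB97M-V/def2-TZVP//B3LYP-D3(BJ)/def2-SVP in the gas phase in the series is 20.5 kcal/mol, on the endo meta path. The four barriers cover a range of 2.7 kcal/mol between the lowest and the highest value of the barrier in electronic energy above the separated molecules at ωB97M-V/def2-TZVP//B3LYP-D3(BJ)/def2-SVP in the gas phase in the series.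

Where along the way do the four transition states stand? The transition state is early in all four paths.

And the two new bonds of each path? For the endo meta path, C7-C9 at the transition state of the endo meta path, 2.30 Å, is longer than C3-C6, 2.22 Å. In bond order, C3-C6 and C7-C9 are about equally far along at the transition state of the endo meta path. For the exo para path, C7-C6 at the transition state of the exo para path, 2.08 Å, is shorter than C3-C9, 2.45 Å. In bond order, at the transition state of the exo para path, C3-C9 is less advanced than C7-C6. On the endo para path, C3-C9 at the transition state of the endo para path, 2.34 Å, is longer than C7-C6, 2.15 Å. On the exo meta path, C3-C6 at the transition state of the exo meta path, 2.16 Å, is shorter than C7-C9, 2.35 Å.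

One question remains: how do the two sides of each reaction compare once the ring has closed? In rising order of the reaction energy in electronic energy between the separate, relaxed molecules of the two sides at ωB97M-V/def2-TZVP//B3LYP-D3(BJ)/def2-SVP in the gas phase: the endo meta path, -51.1 kcal/mol, and the exo meta path, -51.1 kcal/mol, about the same; the endo para path, -49.9 kcal/mol, and the exo para path, -49.9 kcal/mol, about the same.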